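`C[C:9](C)=[C:5]=O.FC(F)[C:3]#[CH:4]>>C[C:9]1(C)[C:5](=O)[C:3](C(F)F)=[CH:4]1`

`C[C:9](C)=[C:5]=O.Cl[C:3]#[CH:4]>>C[C:9]1(C)[C:5](=O)[C:3](Cl)=[CH:4]1`

One class holds both reactions shown: taken from left to right as drawn, either one is a [2+2] cycloaddition of a ketene with an alkyne to a cyclobutenone.

The single change between the two structures is the group on C3: the difluoromethyl member carries a difluoromethyl group there, the chloro member a chlorine atom. On the left-hand side of each reaction stand two separate molecules. One is the same in both members, a ketene whose C9 bears two methyl groups and whose C5 bears the oxygen. The other is a terminal alkyne, with C3 as its substituted carbon and C4 as the end that carries hydrogen. On the right-hand side of each stands one molecule, a cyclobutenone with a four-membered ring. Two bonds are new there: C9-C4 forms and C5-C3 forms, and the ring of C9, C5, C3 and C4 closes. C9-C5 drops to a single bond. C3-C4, a triple bond on the left-hand side, is a double bond on the right-hand side. The changed group stands directly on C3 on both sides, an atom whose bonds change: on the left-hand side it is attached to an alkyne carbon, on the right-hand side to a ring carbon joined to the carbonyl carbon C5 and double-bonded to C4.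

Lower means further towards the negative; at 1.0 kcal/mol or less apart, two reaction energies are too close to call; neither the kind of energy nor the level changes: each number is an electronic reaction energy at B3LYP-D3(BJ)/def2-SVP; the four numbers rest on the structures optimised in the gas phase; for both members the reaction energy is taken between the separate, relaxed molecules of the two sides, right-hand side less left-hand side.

In the gas phase, -48.4 kcal/mol is computed as the reaction energy of the difluoromethyl member, -52.1 kcal/mol as that of the chloro member, so that the chloro member lies 3.7 kcal/mol lower.

In a conductor-like polarizable continuum model of toluene the difluoromethyl member shows a reaction energy of -48.4 kcal/mol, the chloro member one of -52.3 kcal/mol, so that the chloro member lies 3.9 kcal/mol lower.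

Run the chloro member's reaction forwards and the difluoromethyl member's backwards, on paper: the energy of that exchange is the chloro member's reaction energy less the difluoromethyl member's.

The shifts from the gas phase to the conductor-like model of toluene are 0.0 kcal/mol (the difluoromethyl member) and -0.2 kcal/mol (the chloro member): the difference goes from -3.7 kcal/mol to -3.9 kcal/mol, a change of 0.2 kcal/mol.

For this class the count runs over 63 pairs, which draw on 55 reactions: a reaction energy shifts by 0.5 kcal/mol in the median, a difference by 0.3 kcal/mol (sizes only); eight in ten differences change by 0.9 kcal/mol at most; a lower member is named in the gas phase in 57 pairs; in the conductor-like model of toluene that member stays lower in 54, gives way in none, and the call is too close in 3; that count includes this pair.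

For a pair of the class that was not counted, take the difference as it stands in the gas phase and use that value in the conductor-like model of toluene: eight pairs out of ten stay within 0.9 kcal/mol; of the 57 ranked pairs the ranking survives in 54; for a single reaction energy the median shift is 0.5 kcal/mol, above the difference's 0.3 kcal/mol yet under two times that; agreement between the two settings is counted; the accuracy of the continuum model is a separate matter.

For this pair the rule is off by 0.2 kcal/mol, a miss within the 0.9 kcal/mol that covers eight pairs in ten; the ranking is the same both times: the chloro member lies lower in the gas phase and in the conductor-like model of toluene.

How often such an estimate holds was counted on some computed cases of the class; for further cases it may hold less often.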